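Which bonds have to be made and broken in `C/[N:8]=[CH:1]/[CH:3]=[N+:6]=[N-:9]>>C[n:8]1[cH:1][cH:3][n:6][n:9]1`?

The step drawn here, read from left to right, is a ring closure of an alpha-diazoimine to a 1,2,3-triazole. One bond has to be made, N8-N9, and none breaks. Start with the open chain of the reactant. N8 bears a methyl group and is double-bonded to C1, which carries one hydrogen. C1 is singly bonded to C3, which also carries one hydrogen and is double-bonded to N6. N6 holds a positive formal charge and is double-bonded to the terminal N9, which holds a negative formal charge. The new bond N8-N9 joins the two ends of this chain into a five-membered ring of three nitrogens and two carbons. In that ring N8-C1 and C3-N6 drop to single bonds and C1-C3 rises to a double bond. N8 now bears the methyl group, C1 and N9, and the formal charges are gone.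

Barriers from the reactant at its lowest located minimum, in electronic energy, in the gas phase, on geometries optimised at B3LYP-D3(BJ)/def2-SVP. This step's barrier is 8.6 kcal/mol at B3LYP/def2-SVP and 7.9 kcal/mol at B3LYP-D3(BJ)/def2-SVP: it moves by -0.7 kcal/mol. In its class, 80 steps computed alike, the same change comes to -0.6 kcal/mol in the median and to between -1.1 kcal/mol and +0.1 kcal/mol in eight of ten: this step lies inside that span. The class's median move, -0.6 kcal/mol, is smaller than the allowance, so it is the allowance that counts; for a next step of this class computed alike, add the class's median to its barrier at B3LYP/def2-SVP and allow 0.7 kcal/mol either way for the barrier at B3LYP-D3(BJ)/def2-SVP: it held in eight of ten or more of these steps. For this step the sum of 8.6 kcal/mol and the median is 8.0 kcal/mol; the barrier at B3LYP-D3(BJ)/def2-SVP is 7.9 kcal/mol, 0.1 kcal/mol away, within the allowance; without the median the distance is 0.7 kcal/mol. This step is one of the 80 steps counted.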